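`CC[C:8](C)=[N+:1]=[N-:2].FC(F)(F)OC[C:7]#[CH:3]`

Five atoms make up the ring in which the bonds change: C8, N1 and N2 from one partner, C7 and C3 from the other. The reaction as drawn is `CC[C:8](C)=[N+:1]=[N-:2].FC(F)(F)OC[C:7]#[CH:3]>>CC[C@:8]1(C)[N:1]=[N:2][C:7](COC(F)(F)F)=[CH:3]1`. As drawn, from left to right, this step is a 1,3-dipolar cycloaddition of a diazo compound to an alkyne. The diazo partner, `CC[C:8](C)=[N+:1]=[N-:2]`, carries a methyl and an ethyl group on C8, and C8 is joined to the chain of N1 and N2, with the formal positive charge on N1 and the formal negative charge on N2. The alkyne partner, `FC(F)(F)OC[C:7]#[CH:3]`, has a hydrogen on C3 at the open end of the triple bond; C7, at its other end, carries a methylene group whose oxygen bears the trifluoromethyl group.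

Two bonds must form to close the ring. C8-C3 joins the carbon of the diazo partner to the alkyne carbon that bears the hydrogen, and N2-C7 joins the terminal nitrogen to the alkyne carbon with the side chain. C8-N1 drops to a single bond, and C3-C7, drawn as a triple bond, stands as a double bond in the product. In `CC[C@:8]1(C)[N:1]=[N:2][C:7](COC(F)(F)F)=[CH:3]1` the five-membered ring holds C8 as a carbon with four single bonds, to the methyl group, the ethyl group, N1 and C3. No formal charge remains on N1 or N2. The drawing leaves open how the path runs between these structures.

For the path between them, unless the sentence names something else, read every energy as electronic energy at B3LYP-D3(BJ)/def2-SVP in the gas phase and every barrier as measured from the complex of the two partners. Bond orders are Wiberg bond orders in the IAO basis. The atoms to watch along the path are the pair C8 and C3 and the pair N2 and C7, and for these the point at 2% of the stretch of the path in which the bonds change has an electronic energy at B3LYP-D3(BJ)/def2-SVP in the gas phase of 6.1 kcal/mol above the complex of the two partners, with 2.56 Å for C8-C3 (bond order 0.08), 2.68 Å for N2-C7 (0.05). Do C8-C3 and N2-C7 change together or one after the other? Along the path C8-C3 changes before N2-C7, and the path runs in one stage. Where on that path does the transition state lie? The transition state lies at 28% of the stretch of the path in which the bonds change. How far have the bond changes come there? Judged by how far the bond changes have come at the transition state, 24% on average (under 40% early, over 60% late), the transition state is early; the per cent of the stretch says where it lies on the way, which is another measure. The climb to this saddle point comes out as a barrier that comes to 10.6 kcal/mol in electronic energy above the complex of the two partners at B3LYP-D3(BJ)/def2-SVP in the gas phase, set beside a barrier that comes to 12.3 kcal/mol in electronic energy above the complex of the two partners at ωB97M-V/def2-TZVP//B3LYP-D3(BJ)/def2-SVP in the gas phase. For C8 and C3 and for N2 and C7 at this saddle point, the point at 28% of the stretch of the path in which the bonds change has an electronic energy at B3LYP-D3(BJ)/def2-SVP in the gas phase of 10.6 kcal/mol above the complex of the two partners, with 2.22 Å for C8-C3 (bond order 0.30), 2.43 Å for N2-C7 (0.20). From the point at 28% of that stretch the energy has 64.0 kcal/mol yet to fall to the minimum at the product end of the path. The step as a whole carries a reaction energy of -53.4 kcal/mol in electronic energy between the minima at the two ends of the path at B3LYP-D3(BJ)/def2-SVP in the gas phase.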